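The benzyl member: `[CH:5]#[N+:9][CH2-:7].c1ccc(CC[C:2]#[CH:4])cc1>>c1ccc(CC[C:2]2=[CH:4][CH2:7][N:9]=[CH:5]2)cc1`. The fluoro member: `[CH:5]#[N+:9][CH2-:7].FC[C:2]#[CH:4]>>FC[C:2]1=[CH:4][CH2:7][N:9]=[CH:5]1`. As drawn, from left to right, either reaction is a 1,3-dipolar cycloaddition of a nitrile ylide to an alkyne.

The nitrile ylide is the same in the benzyl member and the fluoro member: `[CH:5]#[N+:9][CH2-:7]`, a chain of three atoms in which C5, bearing one hydrogen, is triply bonded to the positively charged N9, and N9 is singly bonded to C7, a methylene carbon with the negative formal charge. The alkyne in each member is terminal: C4 bears one hydrogen, and C2 bears the substituent. Two bonds form, C5-C2 and C7-C4, and no bond breaks. C2-C4, a triple bond in the alkyne, is a double bond in the product, as is the carbon-nitrogen triple bond of the ylide. N9 and C7 carry no formal charge in the product. The members differ in one group. In both alkynes C2 carries a methylene carbon, and this carbon bears a benzyl group in the benzyl member, `[CH:4]#[C:2]CCc1ccccc1`, and a fluorine atom in the fluoro member, `[CH:4]#[C:2]CF`. The changed group stands one carbon away from C2, an atom that gains a bond. Each product is a five-membered ring of four carbon atoms and one nitrogen atom, with one carbon-carbon and one carbon-nitrogen double bond: `C1=NCC=C1CCc1ccccc1` from the benzyl member and `FCC1=CCN=C1` from the fluoro member.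

Either member's barrier starts from the separated molecules; every barrier below is an electronic energy in the gas phase; at 1.0 kcal/mol or less a gap counts as too close to call; no structure is optimised anew for either level: the geometries are those of B3LYP-D3(BJ)/def2-SVP. At B3LYP-D3(BJ)/def2-SVP, the benzyl member has a barrier of 5.4 kcal/mol and the fluoro member one of 3.2 kcal/mol; between the two lies a gap of 2.2 kcal/mol, the fluoro member being the lower. The barriers at B3LYP-D3(BJ)/def2-TZVP are 7.3 kcal/mol for the benzyl member and 4.4 kcal/mol for the fluoro member; the gap is 2.9 kcal/mol, and the lower barrier is the fluoro member's. The benzyl member's barrier moves by +1.9 kcal/mol from B3LYP-D3(BJ)/def2-SVP to B3LYP-D3(BJ)/def2-TZVP, the fluoro member's by +1.2 kcal/mol; with its sign, as the fluoro member's barrier less the benzyl member's, the gap reads -2.2 kcal/mol and then -2.9 kcal/mol: a move of 0.7 kcal/mol. Taking the counted pairs of the class together, 136 pairs of 153 reactions, a single barrier moves by a median of 1.6 kcal/mol, the gap of a pair by a median of 0.3 kcal/mol, signs left aside; eight of ten gaps stay within 0.6 kcal/mol; among the 99 pairs with a called gap at B3LYP-D3(BJ)/def2-SVP the order is the same at B3LYP-D3(BJ)/def2-TZVP for 87, the other way round for none and too close to call for 12; this pair is one of those counted. Should a further pair of this class come up, what the gap is at B3LYP-D3(BJ)/def2-SVP serves as the estimate at B3LYP-D3(BJ)/def2-TZVP, and eight of ten stay within 0.6 kcal/mol of that; a barrier by itself moves by 1.6 kcal/mol in the median, at least twice as far as a gap (0.3 kcal/mol); none of these numbers says how accurate either level is. This pair's own move of the gap, 0.7 kcal/mol, lies beyond the 0.6 kcal/mol that covers eight cases of ten; the fluoro member has the lower barrier at B3LYP-D3(BJ)/def2-SVP and at B3LYP-D3(BJ)/def2-TZVP alike: the order holds.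

How often such an estimate holds was counted on some computed cases of the class; for further cases it may hold less often.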